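`C[C:3]#[N+:4][N-:9][CH:5]=[C:7](C)[CH3:2]`

In the drawing, the nitrile carbon C3 carries a methyl group, and C2, the carbon that gives up hydrogen, is a methyl carbon on C7, which bears a second methyl group. The reaction as drawn is `C[C:3]#[N+:4][N-:9][CH:5]=[C:7](C)[CH3:2]>>C/[CH:3]=[N:4]/[N:9]=[CH:5]\[C:7](C)=[CH2:2]`. The step drawn here, read from left to right, is a [1,6] shift of hydrogen from a methyl group, cis to the dipole on the far carbon of the vinyl group, to the nitrile carbon of an N-vinyl nitrile imine, giving an azine. This shift is one of two rival steps of this nitrile imine, and this calculation does not show it to beat the other, ring closure to a 4H-pyrazole. On the left stands the nitrile imine `C[C:3]#[N+:4][N-:9][CH:5]=[C:7](C)[CH3:2]`, with a formal plus charge on N4, a formal minus charge on N9, and N4-C3 drawn as a triple bond. On the right stands the azine `[CH2:2]=[C:7](C)/[CH:5]=[N:9]\[N:4]=[CH:3]\C`, which has no formal charges and ends in a methylene group at C2. H2-C3 is the new bond on the product side, and H2-C2 is the bond that is gone. C2-C7 rises to a double bond and C5-N9 rises to a double bond. C7-C5 drops to a single bond, and N4-C3 is drawn as a double bond on the right. Throughout this class one molecule becomes another; the level is B3LYP-D3(BJ)/def2-SVP in the gas phase, for geometries and harmonic frequencies too; each reaction energy is the difference between the reactant and the product, each at its lowest located minimum: what the product side has, less what the reactant side has. The electronic reaction energy of this step, -17.2 kcal/mol, becomes -16.5 kcal/mol with zero-point energy: the correction amounts to +0.7 kcal/mol. Zero-point energy is what vibrations hold even at absolute zero, and the correction is its change from the reactant side to the product side; no molecule is gained or lost here, so the correction reflects stiffer or softer vibrations, not more or fewer of them. Leaving the class aside and counting all 17,607 computed steps in which one molecule becomes another, none larger than 26 non-hydrogen atoms, the median of the corrections is 0.0 kcal/mol and four in five fall between -0.9 kcal/mol and +1.9 kcal/mol; so the rule by the count of molecules reads, for a step of no known class: its electronic reaction energy unchanged, with 1.9 kcal/mol as the margin. In this one class 99 steps are counted: median correction +0.7 kcal/mol, four fifths of them between +0.3 kcal/mol and +1.0 kcal/mol; this step lies inside that range. Knowing the class sharpens the estimate: add 0.7 kcal/mol to the electronic reaction energy of a further step to reach the one with zero-point energy, margin 0.4 kcal/mol, and at least four in five of the counted corrections lie that near the median; neither margin says how accurate a reaction energy is at this level: each measures the spread of the correction; a class whose margin is over half of its median (0.4 kcal/mol on 0.7 kcal/mol) settles the correction's sign in four cases of five and leaves its size between +0.3 kcal/mol and +1.0 kcal/mol: the sign carries over, the amount does not. Worked on this step, the rule by the count of molecules keeps -17.2 kcal/mol; the calculation has -16.5 kcal/mol; the two lie 0.7 kcal/mol apart, inside the count's margin of 1.9 kcal/mol. With the class's median, -17.2 kcal/mol plus 0.7 kcal/mol, the estimate for this step, -16.5 kcal/mol, meets the computed value to the tenth; of the two the class's rule lands nearer.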